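A: How high is the barrier in this amide?

B: Let us read the drawing before any figure. `c1(c(F)cc(F)c2sc(C[CH2:3][C:5]([N:7]([CH2:8][c:2]3cccc[cH:6]3)[CH2:4]C(O)=O)=[O:1])nc12)F`

A: What moves in it?

B: The motion is a turn around the bond from carbon to nitrogen of a tertiary amide. On the carbonyl side, C5 holds O1 and C3, and C3 leads through one further methylene group to a benzothiazole whose benzene ring carries fluorine atoms.

A: And on the nitrogen?

B: N7 holds C4 and C8, both methylene groups. C4 ends in a carboxylic acid, and C8 carries a phenyl ring through C2, with C6 as one of its ortho carbons.

A: Where do your shapes come from?

B: A neural network potential named OrbMol v2 produced both geometries and energies.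

A: The drawing leaves several things open. Which arm of the nitrogen faces O1 at each end? Does the nitrogen keep its shape on the way? Do the arms stay still? How far does each torsion travel?

B: Take the arms first. C8 and C4 trade places: C8 is on the side of O1 in the first minimum, C4 in the second minimum. The torsion O1-C5-N7-C8 moves from about 5° in the first minimum to -70° in the transition state and to about 175° in the second minimum.

A: And between the two ends?

B: At the saddle point C8 and C4 straddle the carbonyl plane and lean toward O1. At the transition state the torsion O1-C5-N7-C4 comes to 60°; it is about 180° in the first minimum and about 5° in the second minimum.

A: What happens to the turning bond and to the nitrogen?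

B: C5-N7 runs from 1.37 Å through 1.45 Å in the transition state to 1.37 Å. The angle sum at N7 is 360° in the first minimum, about 340° in the transition structure and 359° in the second minimum.

A: Does the neighbouring bond on the carbonyl side take part?

B: At the saddle point C5-C3 reads 1.50 Å; it is 1.52 Å in the first minimum and 1.52 Å in the second minimum.

A: And the benzyl arm, does it sit still?

B: A turn about N7-C8 comes with the motion. In the first minimum the dihedral angle C4-N7-C8-C2 is about 60°, at the saddle point 171°, in the second minimum about -125°. The group joined through C8-C2 turns as well. The torsion angle N7-C8-C2-C6 runs from about -130° through 105° in the transition structure to about 30°.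

A: Is there a second road for the bond?

B: Only one of the two paths over the top was computed.

A: What stands behind the method you named?

B: OrbMol v2 was built to copy ωB97M-V/def2-TZVPD.

A: Then back to my first question: how high is it?

B: The zero is the starting minimum, in gas-phase electronic energy, except where stated. The molecule faces a climb of 16.0 kcal/mol in electronic energy to the saddle point and a barrier of 16.5 kcal/mol in free energy (298 K, one atmosphere, Grimme's treatment of low modes). The barrier belongs to one starting conformer.

A: And where does the turn end up?

B: The end minus the start is 0.9 kcal/mol in electronic energy, too little to call one the lower. In free energy at 298 K the end lies at 1.4 kcal/mol against the start.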